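In `C[C:9]1=[CH:1]C(=O)OC1=O`, C9 carries a methyl group and C1 carries a hydrogen, and each of these two alkene carbons is bonded to one carbonyl carbon. The anhydride ring holds five atoms. The two ends of the C9-C1 double bond thus differ by one substituent, the methyl group on C9. The partner, `[CH:7]#[N+:3][CH2-:2]`, is a chain of three heavy atoms. C7 bears one hydrogen and is triply bonded to N3, N3 stands in the middle as the cationic centre, and C2 is a methylene end drawn as anionic.

Each end of the chain has to meet one carbon of the double bond, so a new ring closes through C7, N3, C2, C9 and C1. There are two ways to pair these ends. Path 1 is `[CH:7]#[N+:3][CH2-:2].C[C:9]1=[CH:1]C(=O)OC1=O>>C[C@@:9]12C(=O)OC(=O)[C@@H:1]1[CH2:2][N:3]=[CH:7]2`, in which C7-C9 forms and C2-C1 forms. Path 2 is `[CH:7]#[N+:3][CH2-:2].C[C:9]1=[CH:1]C(=O)OC1=O>>C[C@:9]12C(=O)OC(=O)[C@H:1]1[CH:7]=[N:3][CH2:2]2`, in which C7-C1 forms and C2-C9 forms. On each path C9-C1 drops to a single bond. The drawn products are `C[C@:9]12[CH:7]=[N:3][CH2:2][C@H:1]1C(=O)OC2=O` and `C[C@@:9]12[CH2:2][N:3]=[CH:7][C@@H:1]1C(=O)OC2=O`. They hold the same atoms and differ in the place of the carbon-nitrogen double bond, which lies next to the methyl-bearing C9 on path 1 and next to C1 on path 2.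

Three matters are open. How long are the new bonds at each saddle point? How high is each barrier? And does anything in the progress of the bonds set the two paths apart?

Path 1 brings C7 toward C9 and C2 toward C1. In the optimised structure, C7-C9 at the transition state of path 1, 2.34 Å, is shorter than C2-C1, 2.53 Å. Path 2 crosses the pairing, bringing C7 toward C1 and C2 toward C9. Its optimised structure has a parallel arrangement, and C7-C1 at the transition state of path 2, 2.34 Å, is shorter than C2-C9, 2.55 Å.

The heights of these two saddle points come next, and what follows is electronic energy at ωB97M-V/def2-TZVP on geometries from B3LYP-D3(BJ)/def2-SVP in the gas phase, with each barrier counted from the separated molecules, wherever nothing else is named. In the calculation, the barrier in electronic energy above the separated molecules at ωB97M-V/def2-TZVP//B3LYP-D3(BJ)/def2-SVP in the gas phase on path 2, -0.6 kcal/mol, and that on path 1, -1.3 kcal/mol, are about the same. Stated as a gap, the barrier in electronic energy above the separated molecules at ωB97M-V/def2-TZVP//B3LYP-D3(BJ)/def2-SVP in the gas phase of path 1 and that of path 2 lie 0.7 kcal/mol apart, which counts as about the same. Path 1 and path 2 lie too close to name a winner.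

The bonds themselves remain to be examined. Progress along a bond is read here from its order, and bond orders are Wiberg bond orders in the IAO basis, at B3LYP-D3(BJ)/def2-SVP. Where do the saddle points stand along the two paths? The transition state is early in both paths. Has one of the two new bonds come further on path 1? At the transition state of path 1, C7-C9 and C2-C1 are about equally far along. The same question goes to the crossed pairing, where C7-C1 and C2-C9 are about equally far along at the transition state of path 2. The two paths are about the same in the mean share of their change in bond order that the two forming bonds have made and the synchronicity, all at the transition state.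

What differs between the paths is the pairing itself: on path 1 the new bond at the methyl-bearing C9 comes from C7, and on path 2 it comes from C2.

The products carry that difference to the end of each path. How do their energies compare with those of the separated starting molecules? The reaction energy in electronic energy between the separate, relaxed molecules of the two sides at ωB97M-V/def2-TZVP//B3LYP-D3(BJ)/def2-SVP in the gas phase on path 2, -73.0 kcal/mol, and that on path 1, -73.4 kcal/mol, are about the same.

One question remains: how do the two barriers stand at the level of the geometries themselves? There, the barrier in electronic energy above the separated molecules at B3LYP-D3(BJ)/def2-SVP in the gas phase on path 2, -3.6 kcal/mol, and that on path 1, -4.2 kcal/mol, are about the same.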